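Student: When the peracid hands its oxygen to this enol ether, where along the path does the transition state sit, and do all the bonds change at once?

Tutor: Start with what the drawings show. The alkene is `CO/[CH:2]=[CH:1]/C`. C2 carries a methoxy group and one hydrogen, while C1 carries a methyl group and one hydrogen. The peracid is `FC(F)(F)[C:5](=[O:3])[O:6][OH:10]`. Its carbonyl carbon C5 bears a trifluoromethyl group, the carbonyl oxygen O3 and the peroxide oxygen O6. O6 is joined to O10, and O10 holds H10. The products are the epoxide `CO[C@H:2]1[C@H:1](C)[O:10]1`, a three-membered ring, and the acid `FC(F)(F)[C:5]([OH:3])=[O:6]`. Comparing the two sides gives the list of changes. C1-O10 forms and C2-O10 forms, which puts O10 on both alkene carbons. O10-O6 breaks and O10-H10 breaks, and H10-O3 forms, which puts the hydrogen on the former carbonyl oxygen.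

A forecaster who saw only these structures reasoned as follows. The forecaster thought that the methoxy group makes the double bond rich in electrons. It reasoned that the trifluoromethyl group makes O10 a strong electrophile. Both effects should push the same way, so the barrier was expected to be low. The forecaster judged the reaction strongly exothermic, so the transition state should come early. The forecaster pictured the hydrogen staying on O10 until the peroxide bond was well broken, so O10-H10 should change later than C2-O10. The forecaster assumed that there would be no hidden second event, so the path should run in a single stage.

Now walk along the computed path. Two conventions come in here: barriers are counted from the complex of the two partners; unless something else is named they are given in electronic energy, in the gas phase, at B3LYP-D3(BJ)/def2-SVP, and by bond order is meant the Wiberg bond order in the IAO basis.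

Look at the reactant end of the stretch and note where O10 stands relative to the two carbons, and where H10 is: at 2% of the stretch of the path in which the bonds change the electronic energy at B3LYP-D3(BJ)/def2-SVP in the gas phase is 7.0 kcal/mol above the complex of the two partners, with C1-O10 at 2.37 Å (bond order 0.09), C2-O10 at 2.65 Å (0.05), H10-O3 at 1.86 Å (0.07), O10-H10 at 0.99 Å (0.77), O10-O6 at 1.54 Å (0.84).

Where is the top of the climb? The transition state comes at 19% of the stretch of the path in which the bonds change. For its height the calculation gives a barrier of 9.6 kcal/mol in electronic energy above the complex of the two partners at B3LYP-D3(BJ)/def2-SVP in the gas phase. On the same geometries, the second method yields a barrier of 18.1 kcal/mol in electronic energy above the complex of the two partners at ωB97M-V/def2-TZVP//B3LYP-D3(BJ)/def2-SVP in the gas phase. Regarding the height, the blind forecast of 8.0 kcal/mol for the barrier in electronic energy above the complex of the two partners at B3LYP-D3(BJ)/def2-SVP in the gas phase was 1.6 kcal/mol too low, which counts as a hit. As for the location of the saddle point, the blind forecast that the transition state would be early holds: judged by how far the bond changes have come, the transition state is early.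

Next, go to the middle of the stretch. Compare the two carbon-oxygen contacts with each other there, check the peroxide bond, and see which oxygen has the hydrogen: at 50% of the stretch of the path in which the bonds change the electronic energy at B3LYP-D3(BJ)/def2-SVP in the gas phase is 1.8 kcal/mol below the complex of the two partners, with C1-O10 at 1.66 Å (bond order 0.71), C2-O10 at 2.18 Å (0.25), H10-O3 at 1.75 Å (0.14), O10-H10 at 1.02 Å (0.72), O10-O6 at 2.11 Å (0.16).

That brings us to your second question, the sequence. For the two ring bonds, along the path C1-O10 changes before C2-O10. For the peroxide bond and the hydrogen, along the path O10-H10 lags behind O10-O6. The two changes at the hydrogen can be set beside each other as well: along the path H10-O3 and O10-H10 change together. On C2-O10 against O10-H10, the blind forecast that C2-O10 would change before O10-H10 along the path has the numbers leaning for it: at the middle of the stretch they put C2-O10 ahead, though not by enough on every measure for a firm call. Finally, about the overall form of the path: the forecast that the path would run in one stage does not hold: the path runs in two stages through a single transition state, with no minimum between them.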